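Student: Here is the step I am stuck on, `CN1C[C@H](CC[N@H+:3](C2CCC2)[C@](Oc2ccccc2)(OC(C)(C)C)[O-:7])Oc2ncccc2C1=S.[c:9]1(=[O:1])cccc[nH:8]1>>c1ccccc1O[C@](OC(C)(C)C)([N:3](CC[C@H]1CN(C(c2cccnc2O1)=S)C)C1CCC1)[OH:7].c1cc[n:8][c:9](c1)[OH:1]`; what should I look at, and what does the pyridone do?

Tutor: Look first at what sits on the reacting atoms. N3 carries a positive formal charge and bears H3, a cyclobutyl ring, a chain of two methylene groups and a tetrahedral carbon. That carbon also carries O7, with its negative formal charge, plus a phenoxy group and a tert-butoxy group. So N3 and O7 are both attached to the same carbon. In the pyridone, N8 bears H8 and is bonded to C9, and C9 carries O1.

Now compare the two sides. In the products, the former H3 is bonded to O1 and the former H8 to O7. So O7-H8 and H3-O1 form, while N3-H3 and N8-H8 break. As drawn, the step is a proton relay via 2-pyridone which converts a zwitterionic tetrahedral adduct into the neutral one.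

Two questions are open. Where does each hydrogen stand between its two partners at the transition state? And how large is the barrier?

We need two measures for each bond, length and bond order: bond orders are Wiberg values, by GFN2-xTB. Take the breaking bonds. In the reactants the computation finds N3-H3 at 1.05 Å at the path's reactant end and N8-H8 at 1.05 Å at the path's start. And at the saddle point? N3-H3 at the saddle, 1.12 Å, is shorter than N8-H8, 1.36 Å. And the two forming bonds? H3-O1 in the transition structure, 1.43 Å, is longer than O7-H8, 1.14 Å. In the products the optimised structures have O7-H8 at 0.99 Å at the path's end and H3-O1 at 1.00 Å at the product end.

What do the bond orders say about H8? The saddle point has O7-H8 with a bond order of 0.51 in the transition structure beside N8-H8 with a bond order of 0.35. For H3, the same structure has N3-H3 with a bond order of 0.64 beside H3-O1 with a bond order of 0.24. What about the bond between O1 and C9, drawn double in the reactant and single in the product? Here the calculation yields O1-C9 with a bond order of 1.38 in the transition state.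

That leaves the energy. For all that comes now, gas-phase free energy (1 atm, 298 K, low modes after Grimme) is meant, counted from the starting minimum, except where stated; at the reactant end the molecules lie together as one complex. The energies and geometries are those of OrbMol v2, a neural network potential. For this step the computed climb is a barrier of 2.1 kcal/mol. The computed balance of the step is a -1.8 kcal/mol reaction energy between the path's two minima, with the products still together as one complex. The path began from one initial conformer. The potential was trained to match ωB97M-V/def2-TZVPD. One shift fitted to DFT on related steps lowered the energy of the saddle point by three tenths of a kcal/mol.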